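`C=CC[N+:1](=[CH2:7])[O-:5].COC(=O)O[CH:8]=[CH2:4]`

C7-C8 and O5-C4 are the bonds you have to make, and you find their atoms in `C=CC[N+:1](=[CH2:7])[O-:5].COC(=O)O[CH:8]=[CH2:4]>>C=CC[N:1]1[CH2:7][C@@H:8](OC(=O)OC)[CH2:4][O:5]1`. As drawn, from left to right, this step is a 1,3-dipolar cycloaddition of a nitrone to an alkene. What are you starting from? The nitrone has N1 at its centre, with a formal positive charge. N1 carries an allyl group, a double bond to the methylene carbon C7 and a single bond to O5, and O5 has the formal negative charge. And the alkene? It is a vinyl carbonate: C8 bears one hydrogen and the methoxycarbonyloxy group through its oxygen, and C4 is a methylene end. Where do the new bonds go? C7-C8 forms between the nitrone's carbon and the substituted alkene carbon, and O5-C4 forms between the nitrone's oxygen and the methylene end. What happens to the double bonds? C7-N1 drops to a single bond, and C8-C4 drops to a single bond. What do you get? The product is a neutral five-membered ring of N1, C7, C8, C4 and O5, in which C8 is a stereocentre, drawn in one configuration. The zero of every barrier is the separated molecules; all barriers rest on electronic energies from B3LYP-D3(BJ)/def2-SVP; no structure was relaxed in a solvent model: each such model acts on the gas-phase geometries as they are. The barrier of this step is 5.1 kcal/mol in the gas phase, 6.9 kcal/mol in a conductor-like polarizable continuum model of toluene: the change of medium shifts the barrier by +1.8 kcal/mol. In the class as counted, 489 steps, the shift of the barrier has +1.6 kcal/mol as its median and +0.9 kcal/mol to +2.4 kcal/mol as the span of eight in ten; this step belongs to those counted and lies within that span. If a further step of this class is in question, the barrier in the conductor-like model of toluene is estimated as the one in the gas phase plus 1.6 kcal/mol; the margin that goes with the estimate is 0.8 kcal/mol, the span's greatest distance from the median; what the margin covers is the shift's spread among the counted steps, not a model's error. With this step's own numbers the rule reads 5.1 kcal/mol plus 1.6 kcal/mol, or 6.7 kcal/mol; in the conductor-like model of toluene the calculation finds 6.9 kcal/mol; the two lie 0.2 kcal/mol apart, inside the margin; the barrier in the gas phase, left as it is, lies 1.8 kcal/mol from the value computed in the conductor-like model of toluene.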